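Student: How do these two molecules join into one ring, and which new bond appears first?

Tutor: Let us read the drawing slowly, because it already answers part of that. Here is the reaction, with the reacting atoms numbered: `Fc1ccc([C:1]#[N+:4][O-:2])cc1.CC(=O)[C:7]#[CH:5]>>CC(=O)[c:7]1[o:2][n:4][c:1](-c2ccc(F)cc2)[cH:5]1`. Take the molecule on the left. C1 carries the para-fluorophenyl ring and is joined by a triple bond to N4. N4 carries the formal positive charge, and O2, bonded to N4, carries the formal negative charge. The chain C1, N4, O2 therefore has a carbon at one end and an oxygen at the other. The second molecule has a triple bond too, between C5 and C7. C5 carries one hydrogen. C7 carries the acetyl group, whose carbonyl carbon sits right next to it.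

Now look across the arrow. The fluorophenyl ring still stands on C1, the acetyl group on C7 and the hydrogen on C5, and the formal charges are gone. Two bonds form, C1-C5 and O2-C7. The new ring holds C1, N4, O2, C7 and C5.

As drawn, from left to right, this step is a 1,3-dipolar cycloaddition of a nitrile oxide to an alkyne.

The drawing leaves three things open: where the transition state lies, how high it is, and in which sequence the two new bonds appear. For those we turn to the calculation, and we need two conventions to read it. Here energies are given in electronic energy at B3LYP-D3(BJ)/def2-SVP in the gas phase and a barrier is counted from the complex of the two partners, unless something else is named. Also, by bond order is meant the Wiberg bond order in the IAO basis, by charge the IAO charge.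

Put your eye on the pair C1 and C5 and on the pair O2 and C7: at 2% of the stretch of the path in which the bonds change, the electronic energy at B3LYP-D3(BJ)/def2-SVP in the gas phase is 12.8 kcal/mol above the complex of the two partners, with C1-C5 at 2.46 Å (bond order 0.09), O2-C7 at 2.62 Å (0.05).

Where does the transition state lie? The transition state is reached at 23% of the stretch of the path in which the bonds change.

And how high is it? The calculation gives a 16.8 kcal/mol barrier at B3LYP-D3(BJ)/def2-SVP in the gas phase, in electronic energy, above the complex of the two partners. Beside it stands a 19.0 kcal/mol barrier at ωB97M-V/def2-TZVP//B3LYP-D3(BJ)/def2-SVP in the gas phase, in electronic energy, above the complex of the two partners.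

Do C1-C5 and O2-C7 change together, or one after the other? Along the path C1-C5 changes before O2-C7.

At what place does each of them reach the middle of its change? C1-C5 has made half of its change by 40% of the stretch of the path in which the bonds change, and O2-C7 has made half of its change by 61% of that stretch. The path has a single stage.

Now turn to C1-C5 and O2-C7 once more: at 74% of the stretch of the path in which the bonds change, the electronic energy at B3LYP-D3(BJ)/def2-SVP in the gas phase is 24.2 kcal/mol below the complex of the two partners, with C1-C5 at 1.52 Å (bond order 1.05), O2-C7 at 1.87 Å (0.72). From the point at 74% of that stretch the energy has 51.4 kcal/mol yet to fall to the minimum at the product end of the path. For the whole step the calculation finds a reaction energy of -75.6 kcal/mol at B3LYP-D3(BJ)/def2-SVP in the gas phase, in electronic energy, between the minima at the two ends of the path.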